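`c1cc(ccc1)-c1ccc(cc1)O[CH2:4][C:1](=[O:7])[NH:5][c:2]1c(-c2nc3ncccc3[nH]2)ccc[cH:6]1`

The part that moves is C1-N5, the bond joining the carbonyl carbon C1 to the amide nitrogen N5 in this molecule: `c1cc(ccc1)-c1ccc(cc1)O[CH2:4][C:1](=[O:7])[NH:5][c:2]1c(-c2nc3ncccc3[nH]2)ccc[cH:6]1`. No bond forms or breaks: this is a turn about the bond from carbon to nitrogen in an N-aryl amide. On the carbonyl side, C1 carries O7 and the methylene C4, and C4 leads through an ether oxygen to a biphenyl group. On the nitrogen side, N5 carries H5 and a benzene ring through C2. Next to C2 in that ring stands C6 with its hydrogen on the one hand, and on the other a carbon bearing an imidazole fused to a pyridine. In the starting form C2 stands on the side of O7, and in the final form H5 does. The geometries and energies come from OrbMol v2, a neural network potential.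

The forecaster was given the drawing, the type of step and a note on the start, and no number. It treated C1-N5 as an amide link whose partial double-bond character had to be broken, and it judged the starting form especially comfortable. There, H5 could donate a hydrogen bond to the pyridine-like nitrogen of the imidazole ring while the aryl ring stayed nearly coplanar with the amide, with a weak extra contact possible from the ether oxygen. It began from the barrier of an ordinary secondary amide, took a little off because the aryl group could share the nitrogen lone pair at the top of the barrier, and added some back because the hydrogen bond had to weaken during the turn. For the final form it counted the usual penalty of a cis amide, a ring forced out of plane and a lost hydrogen bond, with only partial compensation from the imidazole hydrogen. At the top of the barrier it reasoned that amide resonance was gone, leaving C1-N5 almost a single bond.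

Gas-phase electronic energy is meant, measured from the starting minimum, except where stated. The path passes through a saddle point 15.5 kcal/mol above the start in electronic energy. The path was traced from one starting conformer. The same path carries a barrier of 15.1 kcal/mol in free energy (298 K, one atmosphere, Grimme's treatment of low modes). The forecast of 20.0 kcal/mol for the barrier in electronic energy was 4.5 kcal/mol too high. The end lies 6.1 kcal/mol above the start in electronic energy, which leaves 9.4 kcal/mol in electronic energy for the reverse step. In free energy at 298 K, the end minus the start is 6.7 kcal/mol. On end minus start in electronic energy the forecaster gave 9.0 kcal/mol, which is 2.9 kcal/mol too high.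

Turn now to the bond itself. C1-N5 goes from 1.37 Å in the starting form to 1.43 Å at the top of the barrier and to 1.37 Å in the final form. The guess of 1.43 Å for the axis at the saddle point met the computed value. C1-O7 passes from 1.21 Å in the starting form to 1.19 Å at the top of the barrier and to 1.22 Å in the final form, and C1-C4 passes from 1.53 Å through 1.51 Å at the top of the barrier to 1.53 Å. Read the turn in the torsions: the torsion angle O7-C1-N5-C2 runs from about 0° in the starting form to -74° at the top of the barrier and to about 175° in the final form, and the torsion O7-C1-N5-H5 is about 175° in the starting form, 71° at the top of the barrier and about 10° in the final form. At the top of the barrier both groups on N5 lean toward O7, one on each face of the carbonyl plane. At the top of the barrier the sum of the three bond angles at N5 comes to about 350°; it is 360° in the starting form and 358° in the final form. The departure from flat about N5-C2 reads about 20° at the top of the barrier, against about 5° in the starting form and about 40° in the final form. OrbMol v2 mimics ωB97M-V/def2-TZVPD. A turn about C1-C4 comes with the motion, and the group joined through N5-C2 turns as well. Only one of the two paths over the top was computed.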